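The bonds at stake in `CCC[C:3]1=[C:2](C(F)(F)F)[CH2:1][C:6](=[O:7])[CH2:5]1>>CCC[C:3]([C:2](C(F)(F)F)=[CH2:1])=[CH2:5].[C-:6]#[O+:7]` are C1-C6 and C5-C6: both break, and no bond between new partners forms. The step drawn here, read from left to right, is a cheletropic loss of carbon monoxide from a cyclic ketone to a diene. The reactant `CCC[C:3]1=[C:2](C(F)(F)F)[CH2:1][C:6](=[O:7])[CH2:5]1` is a five-membered ring of C1, C2, C3, C5 and C6. C6 is the carbonyl carbon, double-bonded to O7, and its two ring neighbours, C1 and C5, are methylene carbons. C2 and C3 share the ring's double bond; C2 carries the trifluoromethyl group and C3 a propyl chain. C6 leaves with O7 as carbon monoxide, `[C-:6]#[O+:7]`, where C6-O7 rises to a triple bond and the formal charges are negative on C6 and positive on O7. The five-carbon ring gives way to the open chain `[CH2:5]=[C:3](CCC)[C:2](=[CH2:1])C(F)(F)F`, in which C1-C2 rises to a double bond and C3-C5 rises to a double bond, while C2-C3 drops to a single bond. C1 and C5 are the two methylene ends of this diene. Every barrier here is an electronic energy at B3LYP-D3(BJ)/def2-SVP; the structures are the gas-phase ones throughout, and a solvent model is laid on them in single-point calculations; a barrier is counted from the reactant at its lowest located minimum. This step's barrier stands at 54.7 kcal/mol in the gas phase and at 56.1 kcal/mol in a conductor-like polarizable continuum model of toluene, a shift of +1.4 kcal/mol with the change of medium. Taking the 453 counted steps of the class together, the median of the shifts is +1.1 kcal/mol, and +0.6 kcal/mol to +1.4 kcal/mol is the span of eight in ten; this step belongs to those counted and lies at the upper edge of that span. When a further step of the class is taken up, add 1.1 kcal/mol to its barrier in the gas phase to estimate the one in the conductor-like model of toluene, in most cases within 0.5 kcal/mol, the span's greatest distance from the median; the margin takes up the spread of the shift: how near a continuum model comes to a real solvent is another matter. On the present step 54.7 kcal/mol plus 1.1 kcal/mol comes out at 55.8 kcal/mol; computed in the conductor-like model of toluene, the barrier is 56.1 kcal/mol; the two lie 0.3 kcal/mol apart, inside the margin; with nothing added the gap would be 1.4 kcal/mol.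

How often such an estimate holds was counted on some computed cases of the class; for further cases it may hold less often.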